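`[H]/N=[C:7]1/CC(=O)[CH:3]([O:6]C)[O:5]1`

Student: What happens to the atoms of this ring when it opens, and what should I allow for on the barrier of a further step of the same sort?

Tutor: Begin with the groups on the reacting atoms: C3 carries a methoxy group through O6 and the ring oxygen O5, with a ketone carbon next to it, and C7 carries an imine group and O5, with a methylene carbon next to it, in `[H]/N=[C:7]1/CC(=O)[CH:3]([O:6]C)[O:5]1>>[H]/N=[C:7](/CC(=O)[CH:3]=[O:5])[O:6]C`. The class of this step gathers steps that start from one molecule, drawn from two public data sets and recomputed at one level, in each of which, as here, a carbon-oxygen bond forms, two carbon-oxygen bonds break and a carbon-oxygen single bond becomes a double bond. In the steps of one class the same bonds change and the same ones share an atom; the members have at most 10 non-hydrogen atoms.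

The reactant is a five-membered ring made of C7, O5, C3, the ketone carbon and the methylene carbon, which links the ketone carbon back to C7. The imine nitrogen bears one hydrogen, and C3 bears one hydrogen as well. In the reactant O6 is bonded to C3 and to its methyl carbon, and it has no bond to C7. Four bonds change, all among C3, O5, C7 and O6. C7-O6 forms. C7-O5 breaks, and the ring opens. C3-O6 breaks. C3-O5 rises to a double bond. At the saddle point these four atoms form a ring of four atoms. The product is an open chain in which C7 now bears the methoxy group through O6 and C3 is an aldehyde carbon, with O5 as its carbonyl oxygen.

In this class one molecule passes through the saddle point; its barriers here are measured from the minimum at the reactant end of the path, at B3LYP-D3(BJ)/def2-SVP, on that level's own geometries and harmonic frequencies, the gas ideal at 1 atm, 298.15 K. To reach a free energy of activation the electronic barrier is corrected for zero-point energy, for thermal enthalpy and, through minus the temperature times its change, for entropy. For this step the calculation gives 57.6 kcal/mol in electronic energy and 55.2 kcal/mol in free energy: its correction is -2.4 kcal/mol. 110 steps of the class are counted: their median correction is -2.1 kcal/mol, and four of five run from -3.4 kcal/mol to -0.9 kcal/mol; this step's correction lies inside that range. For a further step of the class: its electronic barrier less 2.1 kcal/mol, margin 1.3 kcal/mol: enough in at least four of five counted steps. Applied here the rule yields 55.5 kcal/mol, the calculation 55.2 kcal/mol; that leaves 0.3 kcal/mol, which is inside the margin.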